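What has to be made and broken, bond by bond, in this step: `C[Si](C)(C)[C:1](=[O:2])[CH:7]=[C:4]=[O:8].C[C:6]#[CH:5]>>C[Si](C)(C)[c:1]1[o:2][cH:5][c:6](C)[c:4](=[O:8])[cH:7]1`?

As drawn, from left to right, this step is a [4+2] cycloaddition of an alpha-oxoketene with an alkyne to a 4H-pyran-4-one. Two bonds are new on the product side: O2-C5 and C4-C6. No bond breaks: every pair of atoms bonded on the left is bonded on the right as well.

The left side holds two molecules. The first, `C[Si](C)(C)[C:1](=[O:2])[CH:7]=[C:4]=[O:8]`, is an open chain. C1 bears a trimethylsilyl group, has a double bond to O2 and has a single bond to C7. C7 bears one hydrogen and has a double bond to C4, and C4 has a double bond to O8. The second molecule, `[CH:5]#[C:6]C`, is propyne, with C5 and C6 joined by a triple bond. C5, the new partner of O2, bears a hydrogen; C6, the new partner of C4, bears a methyl group.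

The right side is one molecule, `C[c:6]1[cH:5][o:2][c:1]([Si](C)(C)C)[cH:7][c:4]1=[O:8]`, built on a six-membered ring with one oxygen in it. O2 lies in that ring between C5 and C1, while O8 stands outside it on C4. O2-C1 drops to a single bond, and so does C7-C4. C1-C7 rises to a double bond. C5-C6 is a double bond on this side.

A reaction energy is the difference between the separate, relaxed molecules of the two sides; the energies are electronic, in the gas phase; the two levels differ in how the energy is computed, not in the structures: the geometries are those of B3LYP-D3(BJ)/def2-SVP. This step's reaction energy reads -66.7 kcal/mol at B3LYP-D3(BJ)/def2-SVP and -60.8 kcal/mol at ωB97M-V/def2-TZVP; the shift is +5.9 kcal/mol. Within the class, over 277 counted steps, the median shift is +6.0 kcal/mol, with eight of ten between +4.5 kcal/mol and +7.2 kcal/mol; this step, one of those counted, lies inside that span. For a further step of this class, the estimate of the reaction energy at ωB97M-V/def2-TZVP is the value at B3LYP-D3(BJ)/def2-SVP plus 6.0 kcal/mol, usually to within 1.5 kcal/mol, that span's farthest reach from its median; it is the shift's spread that the margin measures: how near either level comes to the true value is another matter. Worked on this step, -66.7 kcal/mol plus 6.0 kcal/mol makes -60.7 kcal/mol; at ωB97M-V/def2-TZVP the calculation gives -60.8 kcal/mol, a gap of 0.1 kcal/mol, inside the margin.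

How often such an estimate holds was counted on some computed cases of the class; for further cases it may hold less often.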